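`O=[C:1]1[O:8][CH2:5][CH:3]=[CH:7][C@H:2]1C1CC1>>O=[C:1]=[O:8].C1CC1/[CH:2]=[CH:7]/[CH:3]=[CH2:5]`

`O=[C:1]1[O:8][CH2:5][CH:3]=[CH:7][C@@H:2]1C1CCCC1>>O=[C:1]=[O:8].C1CCC(/[CH:2]=[CH:7]/[CH:3]=[CH2:5])C1`

The pair shown is made of two reactions of a single class: from left to right as drawn, a retro-hetero-Diels-Alder loss of carbon dioxide from a 3,6-dihydro-2-pyranone to a diene each time.

Swap the cyclopropyl ring on C2 for a cyclopentyl ring and the cyclopropyl member's drawing becomes the cyclopentyl member's; that is the one change of group between them. On the left-hand side of each reaction stands one molecule, built on a six-membered ring with an ester group in it. The ring atoms, read round from the carbonyl carbon C1, are the ring oxygen O8, the methylene carbon C5, the alkene carbons C3 and C7, and C2, which carries a hydrogen and the changed group and is bonded to C1. On the right-hand side stand two molecules: carbon dioxide and an open-chain diene. The carbon dioxide is made up of C1, O8 and the carbonyl oxygen of the left-hand side. The diene is the carbon chain C2, C7, C3, C5. For both members, C2-C1 and C5-O8 break. C2-C7, C3-C5 and O8-C1 each rise to a double bond, and C7-C3 drops to a single bond. The changed group stands directly on C2, an atom whose bonds change: on the left-hand side on the ring carbon bonded to C1, on the right-hand side on the end carbon of the diene.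

The reaction energies compared come from the single level B3LYP-D3(BJ)/def2-SVP, for the gas phase; reaction energies are ranked with their signs, the more negative being the lower, and not ranked at 1.0 kcal/mol or less apart; structures are not part of the comparison: reactants and products are those of B3LYP-D3(BJ)/def2-SVP, and so are the harmonic frequencies; for both members the reaction energy is taken between the separate, relaxed molecules of the two sides, right-hand side less left-hand side; free energy is meant at 298.15 K, with each molecule as an ideal gas at 1 atm; both reactions split one molecule into two; the entropy gained with the new free motion enters only the free energy, with a minus sign.

In electronic energy the reaction energy of the cyclopropyl member is -2.4 kcal/mol and that of the cyclopentyl member -0.3 kcal/mol; the cyclopropyl member's reaction energy is the lower of the two, by 2.1 kcal/mol.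

The reaction energies in free energy are -16.7 kcal/mol (the cyclopropyl member) and -16.9 kcal/mol (the cyclopentyl member); neither is named as the lower, since 0.2 kcal/mol is too close to call.

Run the cyclopentyl member's reaction forwards and the cyclopropyl member's backwards, on paper: the energy of that exchange is the cyclopentyl member's reaction energy less the cyclopropyl member's.

As the kind of energy changes, the cyclopropyl member's reaction energy shifts by -14.3 kcal/mol, the cyclopentyl member's by -16.6 kcal/mol: the difference goes from +2.1 kcal/mol to -0.2 kcal/mol, a change of 2.3 kcal/mol.

In this class, where 300 pairs of 247 reactions are counted, the median shift of a reaction energy is 14.4 kcal/mol in size, the median change of a difference 0.5 kcal/mol; eight in ten differences change by 1.2 kcal/mol or less; a lower member can be named in electronic energy in 215 pairs: in free energy the same member is lower in 176, the other in 1, and the call is too close in 38; this pair is part of that count.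

For one more pair from the class, carry the difference in electronic energy over unchanged; eight times out of ten the difference in free energy lies within 1.2 kcal/mol of that; in 176 of the 215 ranked pairs the lower member stays the same; single reaction energies are shifted at least twice as much, 14.4 kcal/mol against 0.5 kcal/mol in the median; agreement between the two settings is counted; the accuracy of the harmonic treatment is a separate matter.

The rule, applied to this pair, misses by 2.3 kcal/mol, outside the 1.2 kcal/mol allowed; the ranking that can be given in electronic energy, with the cyclopropyl member lower, is too close to call in free energy.

How often such an estimate holds was counted on some computed cases of the class; for further cases it may hold less often.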